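The bonds that have to be made and broken carry their atom labels in the reaction as drawn: `N#Cc1ccc(-c2cc[c:9](-[c:7]3[n:2][o:3][c:8](=O)[o:6]3)cn2)cc1>>N#Cc1ccc(-c2cc[c:9]([N:2]=[C:7]=[O:6])cn2)cc1.O=[C:8]=[O:3]`. As drawn, from left to right, this step is a loss of carbon dioxide from a dioxazolone to an isocyanate (the Lossen type). One bond forms, C9-N2, and three break: C9-C7, N2-O3 and C8-O6. Two other bonds are drawn single in the reactant. C7-O6 rises to a double bond, and O3-C8 rises to a double bond as well.

The reactant `N#Cc1ccc(-c2cc[c:9](-[c:7]3[n:2][o:3][c:8](=O)[o:6]3)cn2)cc1` is a chain of three rings joined by single bonds. A benzene ring carries the cyano group and, para to it, a pyridine ring. That pyridine is attached through the carbon next to its ring nitrogen. C9 is the pyridine carbon para to this junction. Both ring neighbours of C9 are carbons bearing hydrogen, and one of them separates C9 from the ring nitrogen.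

C9 also carries a five-membered ring, the dioxazolone. Going round this ring from C7, the atoms are N2, O3, C8 and O6, and O6 closes back on C7. C7 bears C9 outside the ring and is doubly bonded to N2. N2 has no substituent outside the ring. C8 is a carbonyl carbon between O3 and O6, and its carbonyl oxygen carries no label.

The five-membered ring is gone in the products. In `N#Cc1ccc(-c2cc[c:9]([N:2]=[C:7]=[O:6])cn2)cc1`, C9 bears N2 in place of C7, and the new isocyanate group runs from N2 through C7 to O6, with double bonds on both sides of C7. The second product, `O=[C:8]=[O:3]`, holds C8 doubly bonded to O3 and to the unlabelled oxygen.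

Both barriers are electronic energies in the gas phase, counted from the reactant at its lowest located minimum, on geometries from B3LYP-D3(BJ)/def2-SVP. At M06-2X/def2-TZVP this step's barrier is 49.7 kcal/mol, at ωB97M-V/def2-TZVP 44.9 kcal/mol: a move by -4.8 kcal/mol. Its class, 132 steps computed alike, has a median of -4.2 kcal/mol for that change, with eight of ten from -4.8 kcal/mol to -3.6 kcal/mol: this step lies at the lower edge of that span. What to allow for on a next step of this class computed alike: 0.6 kcal/mol around the barrier at M06-2X/def2-TZVP with the class's median added, as in eight of ten or more of these steps. For this step the sum is 45.5 kcal/mol and the barrier at ωB97M-V/def2-TZVP 44.9 kcal/mol: 0.6 kcal/mol apart, within the allowance.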